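How far does the barrier of this step move between two levels of theory, and what do I allow for on the next step of its class? Let us take it from the groups on the reacting atoms, as drawn in `O=[C:5]1[CH2:1]/[C:7](=C\c2ccoc2)[O:2]1>>O=[C:5]=[CH2:1].C(c1ccoc1)=[C:7]=[O:2]`. The step drawn here, read from left to right, is a [2+2] cycloreversion of a 4-alkylidene beta-lactone to two ketenes. The ring of the reactant, `O=[C:5]1[CH2:1]/[C:7](=C\c2ccoc2)[O:2]1`, has four members: C5, C1, C7 and O2, joined in that sequence and closed by the bond between O2 and C5. C5 is the carbonyl carbon of the lactone. It bears an exocyclic oxygen, which carries no label, and with O2 it forms the ester group of the ring. C1 is a methylene carbon with two hydrogens, and it stands between C5 and C7. C7 is bonded to C1 and O2, and outside the ring it has a double bond to an unlabelled carbon. That carbon bears one hydrogen and a furan ring, attached at a ring carbon with one further carbon between it and the furan oxygen. The double bond at C7 is drawn on both sides of the reaction, and the furan ring holds no reacting atom. Every species is drawn neutral. Two ring bonds break, C1-C7 and C5-O2, and they stand opposite each other across the ring. The other two ring bonds remain: C1-C5 rises to a double bond, and O2-C7 rises to a double bond. The products hold no ring from the four-membered lactone. In the ketene `[CH2:1]=[C:5]=O`, C5 now bears double bonds to its exocyclic oxygen and to C1. In the ketene `[O:2]=[C:7]=Cc1ccoc1`, C7 now bears double bonds to O2 and to the carbon that carries the furan ring. On geometries from B3LYP-D3(BJ)/def2-SVP throughout: electronic energies in the gas phase, with barriers from the reactant at its lowest located minimum. 49.2 kcal/mol at B3LYP-D3(BJ)/def2-SVP, 50.5 kcal/mol at ωB97M-V/def2-TZVP: this step's barrier moves by +1.3 kcal/mol between the two. In its class, 55 steps computed alike, the same change comes to +2.0 kcal/mol in the median and to between +0.8 kcal/mol and +3.6 kcal/mol in eight of ten: this step lies inside that span. Add the class's median to a barrier at B3LYP-D3(BJ)/def2-SVP: in eight of ten or more of these steps the sum lay within 1.6 kcal/mol of the barrier at ωB97M-V/def2-TZVP; on a next step of the class allow for as much. This step's own sum, 51.2 kcal/mol, misses its barrier at ωB97M-V/def2-TZVP by 0.7 kcal/mol: within the allowance; with nothing added the two barriers lie 1.3 kcal/mol apart; this step is itself among the 55 steps counted.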